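Here is what we have on the board: `C[Si](C)(C)[C@:7]12[CH:10]=[CH:9][C@H:11]([O:8][C:2]1=O)[C:1](Br)=[CH:4]2>>C[Si](C)(C)[c:7]1[cH:10][cH:9][cH:11][c:1](Br)[cH:4]1.O=[C:2]=[O:8]`. The forecaster thought at once that the lactone bridge would leave as carbon dioxide and that the carbons left behind would become a benzene ring. As drawn, from left to right, this step is a retro-Diels-Alder loss of carbon dioxide from the bicyclic adduct of a 2-pyrone and an alkyne.

Before any number, let us read the drawing slowly. Six carbons, C7, C10, C9, C11, C1 and C4, are joined in that order into a ring. C7 carries the trimethylsilyl group, C1 carries the bromine, and C11 carries one hydrogen. Two double bonds stand in the ring as drawn, C10-C9 and C4-C1. Across the ring runs a bridge of two atoms: C2, which also has a carbonyl oxygen, is bonded to C7, and O8 is bonded to C2 and to C11. Each bridgehead, C7 and C11, therefore sits between a carbon of one double bond and a carbon of the other. The products hold no bridge, and C2 and O8 leave together in the small molecule, so C7-C2 and C11-O8 must break. The silyl group and the bromine stay on the ring, with C4 between them.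

How would somebody with only these drawings go on? The forecaster reasoned that both bonds would break in one event. The forecaster expected a strong release of energy from the new benzene ring and the very stable small molecule. The forecaster reasoned that so strong a driving force should leave a barrier of moderate height. The forecaster concluded that the transition state would be central. The two bonds should not break in step, to the forecaster's mind. The forecaster argued that the carbon-oxygen bond would be the weaker and more polar of the two and should go more readily. The forecaster reasoned that its cleavage should put positive character on C11, where both neighbouring double bonds could spread it. The forecaster thought that silicon would help the carbon-carbon bond along by easing the negative character expected on C7. Both bonds should stretch only moderately at the transition state, and the forecaster expected the carbon-oxygen separation to be the greater of the two.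

Now we turn to the calculation, and we want three things from it: the height of the pass, the distances at the top, and the state of the bonds there. What follows is electronic energy at ωB97X-D/def2-SVP on geometries from B3LYP-D3(BJ)/def2-SVP in the gas phase wherever nothing else is named, with each barrier counted from the reactant at its lowest located minimum. The climb to the saddle point comes out as a barrier of 20.3 kcal/mol in electronic energy above the reactant at its lowest located minimum at ωB97X-D/def2-SVP//B3LYP-D3(BJ)/def2-SVP in the gas phase. The blind forecast of 28.0 kcal/mol for the barrier in electronic energy above the reactant at its lowest located minimum at ωB97X-D/def2-SVP//B3LYP-D3(BJ)/def2-SVP in the gas phase came out 7.7 kcal/mol too high. For the whole step, from reactant to products, the calculation has a reaction energy of -44.6 kcal/mol in electronic energy between the separate, relaxed molecules of the two sides at ωB97X-D/def2-SVP//B3LYP-D3(BJ)/def2-SVP in the gas phase.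

Next we walk along the bridge atom by atom. We start at the silylated bridgehead, where the optimised structures have a C7-C2 distance of 1.55 Å at the reactant end of the path and a C7-C2 distance of 1.77 Å at the transition state. The forecast of 1.95 Å for C7-C2 came out 0.18 Å too long. At the opposite bridgehead the same two structures have a C11-O8 distance of 1.46 Å at the reactant end of the path and a C11-O8 distance of 1.91 Å at the transition state. The forecast of 2.10 Å for C11-O8 came out 0.19 Å too long.

Distances are one thing, and the electrons are another, so we need a definition on the board. By bond order is meant the Wiberg bond order in the IAO basis, by charge the IAO charge, at B3LYP-D3(BJ)/def2-SVP. The two bonds that break carry a bond order of 0.64 for C7-C2 at the transition state and a bond order of 0.46 for C11-O8. Staying inside the bridge, the calculation assigns a bond order of 1.42 for O8-C2. Now let us leave the bridge and go round the ring. On the bonds at C7 and C9 we read a bond order of 1.10 for C7-C10, a bond order of 1.08 for C7-C4 and a bond order of 1.17 for C9-C11, and the ring bond to the bromine-bearing carbon has a bond order of 1.15 for C11-C1. The two double bonds of the drawing stand at a bond order of 1.71 for C10-C9 and a bond order of 1.68 for C4-C1.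

How far have the two breaking bonds come? C7-C2 has covered 30% of the way to its product bond order, and C11-O8 has covered 49% of the way to its product bond order. On average the two breaking bonds stand at 39% of their change in bond order. Along the whole route from reactant to products, the path has a single stage. As for the place of the saddle point on that route, the blind forecast that the transition state would be central does not hold: the transition state is early.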